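`FC(F)(F)[C:4]([CH:6]=[C:2]=[O:7])=[O:10].CS[C:3]#[CH:1]>>CS[c:3]1[o:10][c:4](C(F)(F)F)[cH:6][c:2](=[O:7])[cH:1]1`

`c1ccc([C:4]([CH:6]=[C:2]=[O:7])=[O:10])cc1.CS[C:3]#[CH:1]>>CS[c:3]1[o:10][c:4](-c2ccccc2)[cH:6][c:2](=[O:7])[cH:1]1`

One class holds both reactions shown: taken from left to right as drawn, either one is a [4+2] cycloaddition of an alpha-oxoketene with an alkyne to a 4H-pyran-4-one.

Both reactions use the same alkyne, with a hydrogen on C1 and a sulfur bearing a methyl group on C3. Both also use the same chain in the other partner: a ketone, with O10 on C4, joined through C6 to the ketene unit of C2 and O7. On the left-hand side of the trifluoromethyl member and of the phenyl member stand two separate molecules, the alpha-oxoketene and the alkyne. The right-hand side of each is a single molecule with a six-membered ring. Read round that ring, the atoms are C3, O10, C4, C6, C2 and C1.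

Two new bonds appear on the right-hand side: O10-C3 forms and C2-C1 forms. Neither member loses a link between two atoms outright. C3-C1, a triple bond on the left, is a double bond on the right. O10-C4 drops to a single bond, C6-C2 drops to a single bond, and C4-C6 rises to a double bond.

The one group that changes is the substituent on C4: a trifluoromethyl group in the trifluoromethyl member, a phenyl group in the phenyl member. It sits on C4 on both sides of each reaction. Neither new bond ends on C4, yet C4 is an atom whose bonds change, through O10-C4 and C4-C6. In the ring, C4 is next to O10, one end of the new bond to C3. C2, an end of the other new bond, lies two bonds from C4 by way of C6.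

Neither the kind of energy nor the medium changes: each number is an electronic reaction energy in the gas phase; both reaction energies are defined alike: the difference between the separate, relaxed molecules of the two sides, with the left-hand side subtracted; reactants and products keep the structures optimised at B3LYP-D3(BJ)/def2-SVP, at whichever level their energy is computed; reaction energies are ranked with their signs, the more negative being the lower, and not ranked at 1.0 kcal/mol or less apart.

The reaction energies at B3LYP/def2-SVP are -57.2 kcal/mol (the trifluoromethyl member) and -56.0 kcal/mol (the phenyl member); the trifluoromethyl member's reaction energy is the lower of the two, by 1.2 kcal/mol.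

At B3LYP-D3(BJ)/def2-SVP the trifluoromethyl member shows a reaction energy of -63.7 kcal/mol, the phenyl member one of -63.2 kcal/mol, 0.5 kcal/mol from each other: no lower member is named.

The difference, the phenyl member's reaction energy less the trifluoromethyl member's, is itself a reaction energy: that of a formal exchange, the phenyl member's reaction run forwards and the trifluoromethyl member's run backwards.

From B3LYP/def2-SVP to B3LYP-D3(BJ)/def2-SVP, -6.5 kcal/mol is the shift of the trifluoromethyl member's reaction energy and -7.2 kcal/mol that of the phenyl member's: the difference goes from +1.2 kcal/mol to +0.5 kcal/mol, a change of 0.7 kcal/mol.

For 333 pairs from 229 reactions of the class, signs aside, the median is 6.0 kcal/mol for a reaction energy's shift and 0.3 kcal/mol for a difference's change, and 0.9 kcal/mol bounds the change in eight pairs out of ten; a lower member is named at B3LYP/def2-SVP in 228 pairs; at B3LYP-D3(BJ)/def2-SVP that member stays lower in 212, gives way in none, and the call is too close in 16; this pair is part of that count.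

On a further pair from this class, estimate the difference at B3LYP-D3(BJ)/def2-SVP by the one at B3LYP/def2-SVP; eight times out of ten the two lie within 0.9 kcal/mol; the ranking is kept in 212 of 228 ranked pairs; one reaction energy alone shifts by 6.0 kcal/mol in the median, at least double the 0.3 kcal/mol of a difference; what is measured is the change of level, not the error of either level.

For this pair the rule is off by 0.7 kcal/mol, a miss within the 0.9 kcal/mol that covers eight pairs in ten; the ranking that can be given at B3LYP/def2-SVP, with the trifluoromethyl member lower, is too close to call at B3LYP-D3(BJ)/def2-SVP.

How often such an estimate holds was counted on some computed cases of the class; for further cases it may hold less often.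

With the geometries unchanged, a better level, ωB97M-V/def2-TZVP, gives reaction energies of -57.1 kcal/mol for the trifluoromethyl member and -56.2 kcal/mol for the phenyl member.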